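`[H]/N=[C:5]1/[C@@H]2C[C@@H]2[CH2:9][O:8]1`

The bonds to be made and broken, C5-H9 on the one side, C9-H9 and C5-O8 on the other, belong to the reaction `[H]/N=[C:5]1/[C@@H]2C[C@@H]2[CH2:9][O:8]1>>[H]/N=[CH:5]/[C@@H]1C[C@@H]1[CH:9]=[O:8]`. The steps classed with this one are steps that start from one molecule, taken from two public data sets and computed anew; they share one pattern of bonds with it: a carbon-hydrogen bond forms, a carbon-hydrogen bond breaks, a carbon-oxygen bond breaks and a carbon-oxygen single bond becomes a double bond. The sorting looks at the changing bonds and at which of them share an atom, at nothing beyond in the molecule; the members hold up to 9 non-hydrogen atoms.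

The reactant is a bicyclic molecule: a five-membered ring, in which O8 links C5 and C9, shares an edge with a cyclopropane ring. C5 is an imine carbon: it carries a double bond to an exocyclic nitrogen, which bears one hydrogen, and its other two bonds go to O8 and to a cyclopropane carbon. C9 is a methylene carbon, bound to O8, to the neighbouring cyclopropane carbon and to two hydrogens, of which one is H9. In the step H9 passes from C9 to C5: C9-H9 breaks and C5-H9 forms. C5-O8 breaks and the five-membered ring opens, while O8-C9 rises to a double bond. At the saddle point C5, H9, C9 and O8 form a ring of four atoms. The product is a cyclopropane with two substituents on adjacent carbons: an imine group, whose carbon C5 bears the former H9, and an aldehyde group, whose carbon C9 bears one hydrogen and a double bond to O8.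

Electronic energies in the gas phase, barriers from the minimum at the reactant end of the path; both levels on geometries from B3LYP-D3(BJ)/def2-SVP. -1.7 kcal/mol: by so much this step's barrier moves from M06-2X/def2-TZVP, 94.7 kcal/mol, to ωB97M-V/def2-TZVP, 93.0 kcal/mol. For that change the class's median is -2.3 kcal/mol over 64 steps computed alike; eight of ten lie between -2.9 kcal/mol and -1.5 kcal/mol; this step lies inside that span. Take the barrier at M06-2X/def2-TZVP of a next step computed alike and add the median of its class; the barrier at ωB97M-V/def2-TZVP should lie within 0.8 kcal/mol of that: in the class itself that held for eight of ten or more of the steps. Taken as it is, this step's barrier at M06-2X/def2-TZVP misses the one at ωB97M-V/def2-TZVP by 1.7 kcal/mol; the class's median added gives a sum of 92.4 kcal/mol, 0.6 kcal/mol away: within the allowance. This step is one of the 64 steps counted.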